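`[N-:6]=[N+:4]=[O:7].COC(=O)C1=CC(=O)[CH:5]=[CH:3]C1=O`

The ring in which the bonds change has five atoms at the saddle point: O7, N4, N6, C3 and C5. The reaction as drawn is `[N-:6]=[N+:4]=[O:7].COC(=O)C1=CC(=O)[CH:5]=[CH:3]C1=O>>COC(=O)C1=CC(=O)[C@@H:5]2[O:7][N:4]=[N:6][C@@H:3]2C1=O`. O7, N4 and N6 are the three atoms of nitrous oxide, a chain with N4 in the middle. N4 is drawn with a positive formal charge, N6 at one end with a negative formal charge, and O7 at the other end is neutral. Double bonds stand on both sides of N4.

The other partner is a quinone, a six-membered ring with two ring carbonyl groups opposite each other and two carbon-carbon double bonds between them. One of those double bonds carries the methyl ester on one of its carbons. The other is C5-C3, with one hydrogen on each carbon. C3 stands next to the ring carbonyl that is joined to the ester-bearing carbon. C5 stands next to the second ring carbonyl.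

The ends of the chain meet the two carbons of C5-C3: O7 goes to C5 and N6 goes to C3. Two bonds form in the same step, O7-C5 and N6-C3. C5-C3 drops to a single bond, and O7-N4 drops to a single bond. N6-N4 is drawn double on both sides of the arrow, and the formal charges on N4 and N6 are gone in the product. The product holds a new five-membered ring, fused to the six-membered ring at C5-C3. C3 and C5 each keep their hydrogen and now have four single bonds. The ester and both ring carbonyl groups stay as drawn, and so does the double bond that carries the ester.

How high is this step?

No structure was relaxed in a solvent: each number there rests on single points at the gas-phase geometries and is set against the gas phase; energies are electronic, at B3LYP-D3(BJ)/def2-SVP, the barrier counted from the complex of the two partners; 0.5 kcal/mol or less counts as about the same. For this addition the calculation finds a barrier of 29.9 kcal/mol in the gas phase. In acetonitrile the conductor-like model raises the barrier by 0.2 kcal/mol and SMD lowers it by 0.6 kcal/mol: the first counts as about the same as in the gas phase. In toluene the conductor-like model raises the barrier by 0.1 kcal/mol and SMD lowers it by 0.2 kcal/mol: both count as about the same as in the gas phase. Acetonitrile and toluene leave the barrier about where the other does, 0.1 kcal/mol apart, both in the conductor-like model. Charges are IAO charges. The labelled atoms are C3 and C5, the two carbons of the reacting double bond of the quinone, and O7, N4 and N6, the three atoms of nitrous oxide; at them O7-C5 and N6-C3 form, while O7-N4 and C5-C3 drop to single bonds. The labelled atoms bear 0.29 e less charge, whatever its sign, at the transition state than at the reactant end of the path. Of every 100 steps computed alike whose labelled atoms bear over 0.10 e less charge, signs aside, at the transition state, acetonitrile in the conductor-like model lowers the barrier in 31, leaves it about the same in 38 and raises it in 31: this step is one of the 38 with about the same barrier; in SMD acetonitrile lowers this step's barrier.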